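How high is the barrier for `CCOC(=O)C[C:4]#[CH:7].C[S:9][OH:1]>>CCOC(=O)C/[CH:4]=[CH:7]/[S@:9](C)=[O:1]`, and how far does that number differ from one level of theory to another?

Let us start with the bonds that have to change. C4-H1 forms and C7-S9 forms, and O1-H1 breaks. Read the labels on the two molecules: the hydrogen H1 leaves O1 and lands on C4, while S9, which carries the methyl group, attaches to C7, the terminal carbon of the alkyne. O1 stays on S9 throughout. C4 is the inner alkyne carbon, joined to the methylene group next to the ester group. C4-C7 is drawn triple on the left and double on the right, and O1-S9 goes from single to double. So both alkyne carbons receive a new partner in this one drawn step, and the sulfur ends up with the methyl group, O1 and C7 around it.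

The step drawn here, read from left to right, is a syn addition of a sulfenic acid to an alkyne over five centres, giving the vinyl sulfoxide.

Now for the structures behind the numbers. The saddle point and the minima on both sides were optimised at B3LYP-D3(BJ)/def2-SVP in the gas phase, and every other level below is a single point on those structures. Two questions are open. How high is the saddle point above the two separated molecules at each level? And what energy lies between the two sides of the reaction at each level?

What follows is electronic energy at B3LYP-D3(BJ)/def2-SVP in the gas phase wherever nothing else is named, with each barrier counted from the separated molecules.

Start with the level that produced the structures. The calculation there arrives at a barrier of 8.2 kcal/mol in electronic energy above the separated molecules at B3LYP-D3(BJ)/def2-SVP in the gas phase. For the two sides of the drawn equation, it has a reaction energy of -26.9 kcal/mol in electronic energy between the separate, relaxed molecules of the two sides at B3LYP-D3(BJ)/def2-SVP in the gas phase.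

Now change the basis set and keep the rest of the method: the next single point is at B3LYP-D3(BJ)/6-31G(d). On the same structures, this single point yields a barrier of 8.6 kcal/mol in electronic energy above the separated molecules at B3LYP-D3(BJ)/6-31G(d)//B3LYP-D3(BJ)/def2-SVP in the gas phase. For the two sides, it has a reaction energy of -32.4 kcal/mol in electronic energy between the separate, relaxed molecules of the two sides at B3LYP-D3(BJ)/6-31G(d)//B3LYP-D3(BJ)/def2-SVP in the gas phase. Set against B3LYP-D3(BJ)/def2-SVP, B3LYP-D3(BJ)/6-31G(d)//B3LYP-D3(BJ)/def2-SVP moves the barrier, counted from the separated molecules, by 0.4 kcal/mol, which counts as about the same, both in electronic energy in the gas phase.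

The third level changes functional and basis set alike: ωB97X-D/6-311+G(d,p). Its single-point energies on the same structures come to a barrier of 17.4 kcal/mol in electronic energy above the separated molecules at ωB97X-D/6-311+G(d,p)//B3LYP-D3(BJ)/def2-SVP in the gas phase. Between the two sides, the calculation places a reaction energy of -24.8 kcal/mol in electronic energy between the separate, relaxed molecules of the two sides at ωB97X-D/6-311+G(d,p)//B3LYP-D3(BJ)/def2-SVP in the gas phase. Set against B3LYP-D3(BJ)/def2-SVP, ωB97X-D/6-311+G(d,p)//B3LYP-D3(BJ)/def2-SVP raises the barrier, counted from the separated molecules, by 9.2 kcal/mol, both in electronic energy in the gas phase. Outside that comparison, ωB97M-V/def2-TZVP, which benchmarks usually find more accurate, gives this step a barrier of 14.6 kcal/mol and a reaction energy of -32.0 kcal/mol on the same geometries.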